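The bonds to be made and broken are read off `C[C:8](/[CH:9]=[N:1]/c1ccco1)=[N+:3]=[N-:6]>>C[c:8]1[cH:9][n:1](-c2ccco2)[n:6][n:3]1`: N1-N6 has to be made, and no bond has to be broken outright. As drawn, from left to right, this step is a ring closure of an alpha-diazoimine to a 1,2,3-triazole. The reactant holds an open chain of five reacting atoms, N1, C9, C8, N3 and N6, whose two ends, N1 and N6, are unbonded to each other. C8 carries a methyl group and the diazo group, in which N3 bears a formal positive charge and N6, the terminal atom, a formal negative charge. C9 is a methine carbon with one hydrogen, joined to C8 by a single bond and to N1 by a double bond. N1 is the imine nitrogen; its other neighbour is a furan ring, attached through the ring carbon next to the furan oxygen. None of the bonds of the furan ring stands among those that change, and neither does the bond from N1 to that ring or the bond from C8 to the methyl group. In the reactant N6 has one neighbour, N3, and N1 has two, C9 and the furan carbon. Joining N1 to N6 links the two ends of the chain, so a five-membered ring closes. C9-C8 rises to a double bond, and N1-C9 and C8-N3 each drop to a single bond. N3-N6 remains a link between the two nitrogens, now inside the new ring. That ring holds three adjacent nitrogens, N1, N6 and N3, and two carbons, C8 and C9; N1 now bears the furan ring, C8 the methyl group and C9 its hydrogen, and the formal charges are gone. Barriers from the minimum at the reactant end of the path, in electronic energy, in the gas phase, on geometries optimised at B3LYP-D3(BJ)/def2-SVP. From M06-2X/def2-TZVP to ωB97M-V/def2-TZVP this step's barrier goes from 13.0 kcal/mol to 10.0 kcal/mol: by -3.0 kcal/mol. Of its class 31 steps are computed alike: for them that move has a median of -2.2 kcal/mol, and eight of ten lie between -2.3 kcal/mol and -2.2 kcal/mol: this step lies under the lower end of that span. The barrier at M06-2X/def2-TZVP with the class's median added came within 0.1 kcal/mol of the barrier at ωB97M-V/def2-TZVP in eight of ten or more of these steps: allow for as much on a next step of the class. For this step the sum did not come within the allowance: 10.8 kcal/mol, 0.8 kcal/mol from its barrier at ωB97M-V/def2-TZVP; taken as it is, the barrier at M06-2X/def2-TZVP misses that at ωB97M-V/def2-TZVP by 3.0 kcal/mol; this step is itself among the 31 steps counted.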